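`CN(N)[NH:6]/[CH:5]=[C:8](\C)C#N`

Which bonds have to be made or changed here? Look for N6-C8 and C8-C5 in this reaction: `CN(N)[NH:6]/[CH:5]=[C:8](\C)C#N>>CN(N)[N@@H+:6]1[CH-:5][C@:8]1(C)C#N`. A carbon-nitrogen bond forms and a carbon-carbon double bond becomes a single bond: this pattern the step shares with the other members of its class, steps that start from one molecule, all from a public data set, all recomputed alike. Of a structure only the changing bonds, and which of them have an atom in common, decide on membership; 10 non-hydrogen atoms is the largest member's size.

What is the starting molecule? It is an open chain of three nitrogens attached to a carbon-carbon double bond. Start at the free end of that chain, and you meet a terminal amino nitrogen, then a central nitrogen bearing a methyl group, then N6, which bears one hydrogen. N6 is bonded to C5, and C5 carries one hydrogen and is joined by the double bond to C8. What does C8 bear? It carries a methyl group and a cyano group, so it has no hydrogen. Where does the new bond go? N6 and C8 are both bonded to C5, so N6-C8 forms between the two neighbours of C5, and C8-C5 drops to a single bond. At the saddle point the reacting atoms N6, C5 and C8 form a ring of three atoms. And what is new in the product? It has a closed ring of three atoms, with a formal positive charge on N6, a formal negative charge on C5, and four non-hydrogen neighbours on C8.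

Geometries from B3LYP-D3(BJ)/def2-SVP; on them electronic energies in the gas phase, barriers from the minimum at the reactant end of the path. Between M06-2X/def2-TZVP and ωB97M-V/def2-TZVP this step's barrier moves by -1.3 kcal/mol: from 84.6 kcal/mol to 83.3 kcal/mol. Among the 96 steps of its class computed alike the median move is -1.2 kcal/mol; between -2.0 kcal/mol and 0.0 kcal/mol lie eight of ten: this step lies inside that span. The barrier at ωB97M-V/def2-TZVP of a next step computed alike is estimated by its barrier at M06-2X/def2-TZVP with the class's median added, give or take 1.2 kcal/mol: in the class itself that held for eight of ten or more of the steps. For this step the sum of 84.6 kcal/mol and the median is 83.4 kcal/mol; the barrier at ωB97M-V/def2-TZVP is 83.3 kcal/mol, 0.1 kcal/mol away, within the allowance; without the median the distance is 1.3 kcal/mol. The 96 steps counted include this step.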